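`C[C:2]#[N+:6][O-:8].CS[C:9]1=[CH:3]C(=O)C=CC1=O`

Notes to self, so I can pick this one up again quickly.

Start with the two molecules. In the smaller one, C2 carries a methyl group and is bonded to N6, which bears the formal positive charge; N6 is bonded to O8, which bears the formal negative charge. The other molecule is a six-membered ring with two carbonyl groups. Its C9=C3 double bond has a methylthio group on C9 and a single hydrogen on C3, and each of these two carbons sits next to one of the ring carbonyls.

The step as drawn: `C[C:2]#[N+:6][O-:8].CS[C:9]1=[CH:3]C(=O)C=CC1=O>>CS[C@:9]12C(=O)C=CC(=O)[C@H:3]1[O:8][N:6]=[C:2]2C`

As drawn, from left to right, this step is a 1,3-dipolar cycloaddition of a nitrile oxide to an alkene.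

Reading the two sides against each other, two bonds form, C2-C9 and O8-C3, while C9-C3 drops to a single bond and C2-N6 drops from a triple to a double bond. The product keeps the six-membered ring with both carbonyls and gains a five-membered ring made of C9, C3, O8, N6 and C2. The methyl group stays on C2 and the methylthio group stays on C9. At the saddle point, the reacting atoms form a ring of five atoms.

The saddle point and the minima on both sides were optimised at B3LYP-D3(BJ)/def2-SVP, and every other level here is a single point on those geometries. What is open: how far does the barrier of this step differ from level to level, and how far does the reaction energy?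

Unless something else is named, barriers are counted from the separated molecules and given in electronic energy, in the gas phase, at B3LYP-D3(BJ)/def2-SVP.

Shifts come next, starting with one basis set: from B3LYP-D3(BJ)/def2-SVP to M06-2X/6-31G(d)//B3LYP-D3(BJ)/def2-SVP the barrier, counted from the separated molecules, rises by 3.2 kcal/mol; both barriers are in electronic energy in the gas phase. Moving to another basis set, from B3LYP-D3(BJ)/def2-SVP to M06-2X/6-311+G(d,p)//B3LYP-D3(BJ)/def2-SVP the barrier, counted from the separated molecules, rises by 4.7 kcal/mol; both barriers are in electronic energy in the gas phase. With another functional and basis set, from B3LYP-D3(BJ)/def2-SVP to ωB97M-V/def2-TZVP//B3LYP-D3(BJ)/def2-SVP the barrier, counted from the separated molecules, rises by 4.0 kcal/mol; both barriers are in electronic energy in the gas phase.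

Now the barriers themselves, in that order of levels. The optimisation level has an 8.9 kcal/mol barrier above the separated molecules, in electronic energy at B3LYP-D3(BJ)/def2-SVP in the gas phase. The opening single point comes to a 12.1 kcal/mol barrier above the separated molecules, in electronic energy at M06-2X/6-31G(d)//B3LYP-D3(BJ)/def2-SVP in the gas phase. The next one stands at a 13.6 kcal/mol barrier above the separated molecules, in electronic energy at M06-2X/6-311+G(d,p)//B3LYP-D3(BJ)/def2-SVP in the gas phase. The remaining single point has a 12.9 kcal/mol barrier above the separated molecules, in electronic energy at ωB97M-V/def2-TZVP//B3LYP-D3(BJ)/def2-SVP in the gas phase.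

Now the two ends of the path. The optimisation level has a reaction energy that comes to -28.3 kcal/mol between the separate, relaxed molecules of the two sides, in electronic energy at B3LYP-D3(BJ)/def2-SVP in the gas phase. The opening single point has a reaction energy that comes to -38.5 kcal/mol between the separate, relaxed molecules of the two sides, in electronic energy at M06-2X/6-31G(d)//B3LYP-D3(BJ)/def2-SVP in the gas phase. The next one comes with a reaction energy that comes to -34.9 kcal/mol between the separate, relaxed molecules of the two sides, in electronic energy at M06-2X/6-311+G(d,p)//B3LYP-D3(BJ)/def2-SVP in the gas phase. The remaining single point has a reaction energy that comes to -35.9 kcal/mol between the separate, relaxed molecules of the two sides, in electronic energy at ωB97M-V/def2-TZVP//B3LYP-D3(BJ)/def2-SVP in the gas phase.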